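The forecaster could see the two drawn molecules, the product and the list of bonds that change. It could see no energy, no optimised geometry and no orbital level. To name the players: partner A is `N#CC[N:7]=[N+:5]=[N-:8]`, which bears N5, N7 and N8, and partner B is `[CH2:1]=[CH:4][N+](=O)[O-]`, which bears C1 and C4. The product `N#CC[N:7]1[CH2:1][C@@H:4]([N+](=O)[O-])[N:8]=[N:5]1` is a five-membered ring that holds all three nitrogens of the azide group and both alkene carbons. N7 carries the cyanomethyl group, and C4 carries the nitro group. In the drawn structures N7-C1 forms and N8-C4 forms, while C1-C4 and N5-N7 each drop to a single bond.

From these structures the forecaster reasoned that the azide would give electrons into the empty orbital of the nitroalkene. It thought that this orbital would be weighted toward the unsubstituted carbon, and, mistakenly, that the azide's filled orbital would be weighted toward the terminal nitrogen, when in an azide it is weighted toward the substituted nitrogen. The natural pairing, in the forecaster's mistaken view, would therefore join the unsubstituted carbon and the terminal nitrogen. The forecaster judged the pairing at hand to be the other one, so it expected a barrier somewhat above that of the supposedly natural pairing. It also expected the nitro group to keep that barrier within reach. On geometry, the forecaster argued that the contact at the unsubstituted carbon should be the tighter of the two, and that the contact at the nitro-bearing carbon should stay more stretched. The forecaster concluded that the transition state would be central, since it expected a strong release of energy yet two bonds still well extended.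

Now to what the optimised saddle point looks like. The reacting atoms form a ring of five atoms there, and the structure carries a single imaginary frequency of 420i cm-1. At the methylene end the calculation finds an N7-C1 distance of 2.01 Å at the transition state. On this contact, the forecast of 2.15 Å for N7-C1 was 0.14 Å too long, which counts as a hit. The other new contact, at the nitro-bearing carbon, shows an N8-C4 distance of 2.24 Å. The forecast of 2.35 Å for N8-C4 was 0.11 Å too long, which counts as a hit.

The next question is how much bonding these distances stand for. A word on the measure used: by bond order is meant the Wiberg bond order in the IAO basis, by charge the IAO charge, at B3LYP-D3(BJ)/def2-SVP. On that measure N7-C1 has made 43% of its change in bond order at the transition state, and N8-C4 has made 31% of its change in bond order. For the pair, the two forming bonds have made 37% of their change in bond order on average. As to where the saddle point lies along the path, the blind forecast that the transition state would be central does not hold: the saddle point is early.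

What remains is the height of the climb. The convention comes before any energy: energies are given in electronic energy at ωB97M-V/def2-TZVP//B3LYP-D3(BJ)/def2-SVP in the gas phase, unless something else is named, and a barrier is counted from the separated molecules. The split of the climb into its parts is this: the 19.6 kcal/mol of electronic energy to distort partner A, the 8.1 kcal/mol of electronic energy to distort partner B and the electronic interaction energy of -17.5 kcal/mol between them add up to the barrier of 10.2 kcal/mol in electronic energy above the separated molecules at B3LYP-D3(BJ)/def2-SVP in the gas phase. With the geometry kept and the method changed, the result is a barrier in electronic energy above the separated molecules at ωB97M-V/def2-TZVP//B3LYP-D3(BJ)/def2-SVP in the gas phase that comes to 15.5 kcal/mol. For this height, the blind forecast of 18.0 kcal/mol for the barrier in electronic energy above the separated molecules at ωB97M-V/def2-TZVP//B3LYP-D3(BJ)/def2-SVP in the gas phase was 2.5 kcal/mol too high.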